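`[Cl:4][C:1][Cl:7].CC(C)(c1ccc(C(F)(F)F)cc1)[C:2]#[CH:3]`

The bonds to be made and unmade among C1, C2 and C3 can be read from the reaction as drawn, `[Cl:4][C:1][Cl:7].CC(C)(c1ccc(C(F)(F)F)cc1)[C:2]#[CH:3]>>CC(C)(c1ccc(C(F)(F)F)cc1)[C:2]1=[CH:3][C@@:1]1([Cl:4])[Cl:7]`. As drawn, from left to right, this step is an addition of a singlet carbene to an alkyne (a cyclopropene forms). Two bonds form, C1-C3 and C1-C2, and both of them end at the same atom. No bond breaks as drawn. C3-C2 drops to a double bond. One reactant, `[Cl:4][C:1][Cl:7]`, is dichlorocarbene: its carbon, C1, carries Cl4 and Cl7 and nothing else, two bonds at a neutral carbon with no hydrogen on it. Cl4 and Cl7 stay on C1 on both sides of the arrow. The other reactant, `[CH:3]#[C:2]C(C)(C)c1ccc(C(F)(F)F)cc1`, is a terminal alkyne, and its two triply bonded carbons differ. C3 is the end carbon and bears the one hydrogen of the triple bond. C2 bears a quaternary carbon, which carries two methyl groups and a benzene ring. That ring has a trifluoromethyl group at the para position, opposite its point of attachment. The methyl groups, the benzene ring and the trifluoromethyl group all lie outside the list of bonds that change, and the carbon next to C2 has no hydrogen of its own. The carbene carbon thus meets one alkyne carbon bearing hydrogen and one bearing this quaternary carbon. The product, `CC(C)([C:2]1=[CH:3][C:1]1([Cl:4])[Cl:7])c1ccc(C(F)(F)F)cc1`, has a new three-membered ring of C1, C2 and C3, and C1 now bears four single bonds: two to chlorine and two within the ring.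

Counted from the complex of the two partners: electronic energies, gas phase, geometries from B3LYP-D3(BJ)/def2-SVP throughout. Counted from the separated molecules this step's barrier at B3LYP-D3(BJ)/def2-SVP is negative, -3.1 kcal/mol: the two first bind to a complex 6.8 kcal/mol below them, and the saddle point still lies below where they started; so the barriers here count from that complex. Keep basis-set superposition in mind: with a double-zeta basis, partners that sit close use each other's basis functions, so the complex and the saddle point both come out a few kcal/mol too low relative to the separated molecules. +3.6 kcal/mol: by so much this step's barrier moves from B3LYP-D3(BJ)/def2-SVP, 3.7 kcal/mol, to ωB97M-V/def2-TZVP, 7.3 kcal/mol. In its class, 111 steps computed alike, the same change comes to +3.5 kcal/mol in the median and to between +2.4 kcal/mol and +5.5 kcal/mol in eight of ten: this step lies inside that span. For a next step of this class computed alike: add the class's median to the barrier at B3LYP-D3(BJ)/def2-SVP and allow for 2.0 kcal/mol: in eight of ten or more of these steps the sum lay that near the barrier at ωB97M-V/def2-TZVP. For this step too the sum came within the allowance: 7.2 kcal/mol, 0.1 kcal/mol from its barrier at ωB97M-V/def2-TZVP; with nothing added the two barriers lie 3.6 kcal/mol apart; this step is itself among the 111 steps counted.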